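What happens in this step, atom by atom, and what does its barrier tell me for a further reaction of the same class?

Start with the drawing, and with what sits on and beside the two carbons that exchange a hydrogen: `CC(C)O/[C:9]([CH:8]=[CH2:1])=[CH:7]/[CH:6]=[CH:3]\[CH3:4]>>CC(C)O[C:9](=[CH:8]/[CH3:1])/[CH:7]=[CH:6]\[CH:3]=[CH2:4]`.

The step drawn here, read from left to right, is a [1,7]-sigmatropic hydrogen shift.

The reactant is an open chain of seven carbons, which reads C1, C8, C9, C7, C6, C3, C4 from one end to the other. At one end stands C1, a methylene carbon with two hydrogens, double-bonded to C8. At the other end stands C4, a methyl carbon with three hydrogens, H4 among them, singly bonded to C3. Neither end carries any further group.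

The chain has one substituent, an isopropoxy group, joined through its oxygen to C9. That carbon lies two bonds along from C1 and four bonds along from C4, and it bears no hydrogen. C8, C7, C6 and C3 bear one hydrogen each. From C1 to C3, three carbon-carbon double bonds alternate with two single bonds.

Now the changes. The H4-C4 bond breaks, and the H4-C1 bond forms. That is the only bond broken and the only bond formed, and the chain stays open. The carbon-oxygen bond at C9 is the same on both sides of the arrow.

The double bonds change places along the chain. C8-C1 drops to a single bond, C7-C9 drops to a single bond, and C3-C6 drops to a single bond. C9-C8 rises to a double bond, C6-C7 rises to a double bond, and C4-C3 rises to a double bond.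

In the product, C1 is a methyl carbon bearing the former H4, C4 is a methylene carbon, and the double bond at C9 runs to C8.

Both barriers count from the reactant at its lowest located minimum, at B3LYP-D3(BJ)/def2-SVP, with geometries and harmonic frequencies of that level, as an ideal gas at 298.15 K and 1 atm; in this class one molecule passes through the saddle point.

From electronic to Gibbs free energy a barrier adds three changes: zero-point energy, thermal enthalpy, and entropy times minus the temperature.

The barrier goes from 24.5 kcal/mol in electronic energy to 23.4 kcal/mol in free energy: by -1.1 kcal/mol.

In the 333 reactions counted for this class the median correction is -0.6 kcal/mol, four in five from -1.4 kcal/mol to 0.0 kcal/mol; here it lies inside that range.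

A margin of 0.8 kcal/mol around the electronic barrier less 0.6 kcal/mol took in at least four in five of these reactions: keep it for a further reaction.

24.5 kcal/mol less 0.6 kcal/mol leaves 23.9 kcal/mol; computed: 23.4 kcal/mol; the gap, 0.5 kcal/mol, lies inside the margin.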